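Notes to self on `C[CH:6]=[CH2:7].C=[C:8]1N(C)[C:5]1=O>>C=[C:8]1N(C)[C:5](=O)[CH2:7][CH:6]1C`. What sits where, read off the drawn structures. The small-ring reactant `C=[C:8]1N(C)[C:5]1=O` is a ring of three atoms: C5, C8 and a nitrogen that carries a methyl group. C5 bears the carbonyl oxygen. C8 bears an exocyclic methylene group. Both ring carbons are bonded to the nitrogen and to each other. The other reactant is `C[CH:6]=[CH2:7]`, with C7 as the methylene end and C6 as the carbon that holds the methyl group.

The product `C=[C:8]1N(C)[C:5](=O)[CH2:7][CH:6]1C` is a ring of five atoms, so the two alkene carbons sit between C5 and C8 there. That needs four changes. C6-C8 forms. C7-C5 forms. C5-C8 breaks. C6-C7 drops to a single bond. The four reacting atoms make a ring of four at the saddle point. The carbonyl group, the methylene group on C8 and both bonds to nitrogen are drawn the same on both sides.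

Now the guesses made from the structures alone. The forecaster reasoned that the carbonyl carbon next to nitrogen would be the electrophilic terminus. It reasoned that the methylene end of the alkene should be the end that hands over electron density, since bonding there would leave the developing positive or radical character on the methyl-bearing carbon. The forecaster pictured the carbon with the exocyclic methylene as the softer terminus, which would pair with the methyl-bearing carbon. One would therefore expect the two new bonds to be unequally developed at the saddle point, with the bond to the carbonyl carbon the more developed one. On the barrier, the forecaster argued that opening the small ring and the polarity should help. It thought that breaking a sigma bond with an unactivated alkene in an awkward geometry would still cost something.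

What does the saddle point look like? The calculated geometry has C6-C8 at 2.45 Å and C7-C5 at 1.74 Å and C5-C8 at 1.58 Å at the transition state. For the bond to C8: the forecast of 2.30 Å for C6-C8 came out 0.15 Å too short, which counts as a hit. For the bond to the carbonyl carbon: the forecast of 2.08 Å for C7-C5 came out 0.34 Å too long.

Distances alone do not say how far a bond has come, so bond orders next, with the convention noted once: bond orders are Wiberg bond orders in the IAO basis and charges are IAO charges, at B3LYP-D3(BJ)/def2-SVP on the data set's geometries. For the two new bonds, C7-C5 stands at 63% of its change in bond order at the transition state, and C6-C8 stands at 11% of its change in bond order. On which new bond is further along: the blind forecast that C7-C5 would be further along than C6-C8 at the transition state holds: at the transition state, C6-C8 is less advanced than C7-C5. For the old ring bond, C5-C8 stands at 24% of its change in bond order at the transition state, and at the transition state, C7-C5 is further along than C5-C8. The alkene bond shows a C6-C7 bond order of 1.27 at the transition state. Averaged, the three forming and breaking bonds have made 33% of their change in bond order on average, and the transition state is early.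

Where does the charge sit on the four reacting atoms? The calculation gives C5 with a charge of 0.39 e at the transition state and C7 with a charge of -0.29 e. The other pair shows C6 with a charge of 0.05 e and C8 with a charge of 0.04 e.

Energies come now. Convention for these: the level is B3LYP-D3/TZVP in the gas phase and the energies are given in electronic energy, unless something else is named; a barrier is counted from the separate reactants, each as the data set optimised it on its own. The energies are the RGD1 data set's own, at B3LYP-D3/TZVP; the set assigned the saddle point to this reaction with a trained classifier and reports no path followed from it at a DFT level; bond orders and charges are ours, at B3LYP-D3(BJ)/def2-SVP on the data set's geometries. How high is the climb? The calculation gives a barrier of 41.2 kcal/mol in electronic energy at B3LYP-D3/TZVP in the gas phase (above the separate reactants, each as the data set optimised it on its own). On the height of the barrier: the blind forecast of 30.0 kcal/mol for the barrier in electronic energy at B3LYP-D3/TZVP in the gas phase (above the separate reactants, each as the data set optimised it on its own) came out 11.2 kcal/mol too low. Comparing the two sides, the calculation gives a reaction energy of -80.6 kcal/mol in electronic energy at B3LYP-D3/TZVP in the gas phase (between the molecules of the two sides, each as the data set optimised it on its own). For the way back, the calculation gives a reverse barrier of 121.8 kcal/mol in electronic energy at B3LYP-D3/TZVP in the gas phase (above the product as the data set optimised it on its own).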